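The bonds at stake in `CCO[C@H:2]1[CH2:3][CH:7]=[N:1]1>>CCO/[CH:2]=[N:1]\[CH:7]=[CH2:3]` are four: C3-C2 breaks, C3-C7 rises to a double bond, N1-C2 rises to a double bond, and C7-N1 drops to a single bond. The step drawn here, read from left to right, is a four-electron ring opening of a 1-azetine. The reactant `CCO[C@H:2]1[CH2:3][CH:7]=[N:1]1` has a four-membered ring made up of one nitrogen and three carbons. An ethoxy group stands on C2, one end of the bond that has to break, and the other end, C3, is a methylene carbon. In the open chain the ethoxy group is still on C2, and the atoms run from C2 through N1 and C7 to C3, which is a methylene end.

Several questions are open from the drawing alone. Does the ring open in a single passage, or does an intermediate lie on the way? How far does C3-C2 stretch at the saddle point, and how far have the three remaining bonds moved by then? The path has a single stage. The path starts with a C3-C2 distance of 1.57 Å at the reactant end of the path and comes to a C3-C2 distance of 2.15 Å at the transition state.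

To follow the bonds themselves, a measure of bonding is needed: bond orders are Wiberg bond orders in the IAO basis and charges are IAO charges, at B3LYP-D3(BJ)/def2-SVP. The stretched structure has C3-C2 with a bond order of 0.51 at the transition state, and C3-C2 has covered 51% of the way to its product bond order. For the three remaining bonds, the calculation finds C3-C7 with a bond order of 1.32, N1-C2 with a bond order of 1.27 and C7-N1 with a bond order of 1.59. Where between reactant and product does this structure lie? The transition state is central.

How is charge shared between the two ends of the breaking bond? The ethoxy-bearing carbon carries a charge of 0.21 e on C2 at the reactant end of the path and a charge of 0.25 e on C2 at the transition state. The methylene carbon carries a charge of -0.32 e on C3 at the reactant end of the path and a charge of -0.42 e on C3 at the transition state.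

How high is the saddle point, and where does the step end? Here, unless something else is named, an energy here is an electronic energy at ωB97M-V/def2-TZVP on geometries from B3LYP-D3(BJ)/def2-SVP in the gas phase, and a barrier is counted from the reactant at its lowest located minimum. Opening the ring has a barrier in electronic energy above the reactant at its lowest located minimum at ωB97M-V/def2-TZVP//B3LYP-D3(BJ)/def2-SVP in the gas phase that comes to 40.7 kcal/mol. The open chain `C=C/N=C\OCC` closes the step with a -10.1 kcal/mol reaction energy in electronic energy between the separate, relaxed molecules of the two sides at ωB97M-V/def2-TZVP//B3LYP-D3(BJ)/def2-SVP in the gas phase.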